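Look at the reaction as drawn: `C1COC([C:7]2=[CH:2][CH2:5]O[CH2:4]2)O1>>C1COC([c:7]2[cH:2][cH:5]o[cH:4]2)O1.[H][H]`. The species on the left is a five-membered ring with one oxygen and one carbon-carbon double bond. What sits on or next to the reacting atoms? C7, one end of that double bond, carries a dioxolane ring, attached through the carbon between its two oxygens. C2, the other end, carries one hydrogen. C4 and C5 are the two methylene carbons of the ring, and the ring oxygen stands between them, bonded to each. Now you can see that the two methylene ends differ: C4 is bonded to C7, the carbon with the dioxolane ring, and C5 is bonded to C2, the carbon with the hydrogen.

Which hydrogens leave? One from each methylene carbon: H4 from C4 and H5 from C5. H4-C4 and C5-H5 break, and H4-H5 forms, giving the hydrogen molecule on the right. Count the ring hydrogens and you can check this: five on the left, three in the product.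

What happens to the carbons left behind? Take H4 away and C4 keeps three partners: the ring oxygen, C7 and its remaining hydrogen. Take H5 away and C5 likewise keeps three: the ring oxygen, C2 and its remaining hydrogen. Each of these carbons needs one further bond, and the double bond of the ring is the supply. C7-C2 drops to a single bond, while C4-C7 and C2-C5 each rise to a double bond. The product is a furan, and the dioxolane ring stays on C7 as drawn on both sides.

How much energy does it take to reach the saddle point of this step? Energies are electronic, at B3LYP-D3(BJ)/def2-SVP; the barrier is counted from the minimum at the reactant end of the path; each number in a solvent rests on single points at the gas-phase geometries and is set against the gas phase; 0.5 kcal/mol or less counts as about the same. The calculation arrives at a barrier of 50.9 kcal/mol in the gas phase for this step. Acetonitrile raises the barrier by 0.4 kcal/mol in the conductor-like model and raises it by 0.5 kcal/mol in SMD: both count as about the same as in the gas phase. Toluene raises the barrier by 0.2 kcal/mol in the conductor-like model and raises it by 0.5 kcal/mol in SMD: both count as about the same as in the gas phase. Between the two solvents in the conductor-like model the barrier differs by 0.2 kcal/mol, which counts as about the same. Charges are IAO charges. The named atoms are the ring carbons C2, C4, C5 and C7 and the hydrogens H4 and H5 as drawn, and at them H4-C4 and C5-H5 break, H4-H5 forms, C4-C7 and C2-C5 rise to double bonds, and C7-C2 drops to a single bond. Signs aside, the named atoms bear 0.25 e less charge at the transition state than at the reactant end of the path. In every 100 steps computed alike whose named atoms bear over 0.10 e less charge, signs aside, at the transition state, acetonitrile in the conductor-like model lowers the barrier in 31, raises it in 33 and leaves it about the same in 36: this step belongs to the 36 with about the same barrier; in SMD acetonitrile leaves this step's barrier about the same.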